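`FC(F)(F)[C:1]#[N+:9][S-:2].N#CC/[N:5]=[CH:6]/c1ccccc1`

You have two bonds to make in this step, C1-C6 and S2-N5, and none to break outright; the whole change is drawn as `FC(F)(F)[C:1]#[N+:9][S-:2].N#CC/[N:5]=[CH:6]/c1ccccc1>>N#CC[N:5]1[S:2][N:9]=[C:1](C(F)(F)F)[C@H:6]1c1ccccc1`. C1-N9 is drawn triple on the left and double on the right, while C6-N5 is drawn double on the left and single on the right. The right side shows a five-membered ring. The step drawn here, read from left to right, is a 1,3-dipolar cycloaddition of a nitrile sulfide to an imine. This way round is computed here as a rival to the other one; whether partners of these two kinds take it in an experiment is not said here.

Now meet the two molecules: partner A is `FC(F)(F)[C:1]#[N+:9][S-:2]`, which bears C1, S2 and N9, and partner B is `N#CC/[N:5]=[CH:6]/c1ccccc1`, which bears N5 and C6. What sits on the reacting atoms? C1 carries the trifluoromethyl group, C6 carries the phenyl ring, and N5 carries a methylene group that bears the cyano group. So you have four things to ask. How close do the reacting atoms get at the saddle point, how far has each bond come, which partner gives electrons, and how high is the barrier?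

Take the distances. The optimised saddle point has 2.09 Å for C1-C6 and 2.51 Å for S2-N5 at the transition state. The path ends with a C1-C6 distance of 1.54 Å at the product end of the path and an S2-N5 distance of 1.76 Å.

How far has each bond come? Bond orders are Wiberg bond orders in the IAO basis and charges are IAO charges, at B3LYP-D3(BJ)/def2-SVP. C1-C6 has made 40% of its change in bond order at the transition state, and S2-N5 has made 33% of its change in bond order. The two drawn multiple bonds stand at C1-N9 with a bond order of 2.05 and C6-N5 with a bond order of 1.51. On average the two forming bonds stand at 36% of their change in bond order, and this is an early transition state. As for the shape of the path, along the path the bonds change in one stage.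

Which partner gives electrons? Start with the frontier orbitals, where the gap from the HOMO of partner A to the LUMO of partner B at B3LYP-D3(BJ)/def2-SVP, 5.2 eV, and the gap from the HOMO of partner B to the LUMO of partner A at B3LYP-D3(BJ)/def2-SVP, 5.3 eV, are about the same. Now look at the flow of charge: partner A has given up 0.07 e of charge at the transition state, and partner B has taken up 0.07 e of charge at the transition state. The charge runs from -0.02 e on S2 at the reactant end of the path to 0.20 e on S2 at the transition state.

What does all this cost? A word on the energies here: energies are given in enthalpy at ωB97M-V/def2-TZVP//B3LYP-D3(BJ)/def2-SVP in the gas phase, unless something else is named, and a barrier is counted from the separated molecules. Bending each partner into shape comes at a price, and the contact between them pays some of it back: the 20.8 kcal/mol of electronic energy to distort partner A, the 8.5 kcal/mol of electronic energy to distort partner B and the electronic interaction energy of -24.8 kcal/mol between them add up to the barrier of 4.5 kcal/mol in electronic energy above the separated molecules at B3LYP-D3(BJ)/def2-SVP in the gas phase.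

So how high is the climb? The calculation gives a 9.3 kcal/mol barrier in enthalpy above the separated molecules at ωB97M-V/def2-TZVP//B3LYP-D3(BJ)/def2-SVP in the gas phase. And where does the step end? It ends with a -39.2 kcal/mol reaction energy in enthalpy between the separate, relaxed molecules of the two sides at ωB97M-V/def2-TZVP//B3LYP-D3(BJ)/def2-SVP in the gas phase.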